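Take the two substrates as drawn, `[CH2:9]=[C:2](OC)[O:6][CH2:3][C:1](=[CH2:5])c1ccoc1` and `[CH2:9]=[C:2](OC)[O:6][CH2:3][C:1](=[CH2:5])C(=O)N(C)C`. Both share one chain: C2 bears a methoxy group, the methylene end C9 and O6; O6 is joined to C3, C3 to C1, and C1 to the methylene end C5. The one difference is the group on C1, a 3-furyl ring in one member and a dimethylcarbamoyl group in the other.

In the step, C9-C5 forms and O6-C3 breaks, and the reacting atoms form a ring of six atoms. C1 neither forms nor breaks a bond of its own; it stands next to C5, an end of the new bond, and next to C3, an end of the bond that breaks. What does exchanging the group do to the barrier, and what does it do to these two bonds at the transition state?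

The barrier comes with a convention: the level is ωB97M-V/def2-TZVP//B3LYP-D3(BJ)/def2-SVP in the gas phase and the energies are given in electronic energy, unless something else is named; a barrier is counted from the reactant at its lowest located minimum. Each member's transition state is a boat; the chair paths are not compared here. In the calculation, going from the dimethylcarbamoyl member to the 3-furyl member raises the barrier in electronic energy above the reactant at its lowest located minimum at ωB97M-V/def2-TZVP//B3LYP-D3(BJ)/def2-SVP in the gas phase by 3.2 kcal/mol, from 24.3 kcal/mol to 27.5 kcal/mol.

The group stands next to C5. How long is the new bond C9-C5 at the transition state? In the optimised structures, C9-C5 at the transition state of the dimethylcarbamoyl member, 2.25 Å, is shorter than that bond at the transition state of the 3-furyl member, 2.49 Å.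

C3 is the other neighbour of C1. How long is the breaking bond O6-C3? For this bond, O6-C3 at the transition state of the dimethylcarbamoyl member, 1.69 Å, is shorter than that bond at the transition state of the 3-furyl member, 1.84 Å.

How evenly do the two bonds change within each member? For the terms used from here on, by bond order is meant the Wiberg bond order in the IAO basis, by charge the IAO charge, at B3LYP-D3(BJ)/def2-SVP. At the transition state of the 3-furyl member, C9-C5 is less advanced than O6-C3, and at the transition state of the dimethylcarbamoyl member, C9-C5 and O6-C3 are about equally far along. As for the place on the path, the transition state is early in both members.

What charge sits on the atoms of the breaking bond? The charge on O6 at the transition state of the dimethylcarbamoyl member, -0.40 e, is more positive than that at the transition state of the 3-furyl member, -0.44 e, and the charge on C3 at the transition state of the 3-furyl member, -0.10 e, is more negative than that at the transition state of the dimethylcarbamoyl member, -0.07 e. At the new bond, the two members are about the same in the charge on C9 and the charge on C5, all at the transition state.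

Where does the step end? In `[CH2:3]=[C:1]([CH2:5][CH2:9][C:2](=[O:6])OC)c1ccoc1` and `[CH2:3]=[C:1]([CH2:5][CH2:9][C:2](=[O:6])OC)C(=O)N(C)C`, C2-O6 and C3-C1 are double bonds, and C2-C9 and C1-C5 have dropped to single bonds. For the whole step, the reaction energy in electronic energy between the separate, relaxed molecules of the two sides at ωB97M-V/def2-TZVP//B3LYP-D3(BJ)/def2-SVP in the gas phase for the 3-furyl member, -36.8 kcal/mol, is higher than that for the dimethylcarbamoyl member, -39.1 kcal/mol.

Does the C9-C5 distance at the transition state go along with the barrier here?

In this pair the lower barrier in electronic energy above the reactant at its lowest located minimum at ωB97M-V/def2-TZVP//B3LYP-D3(BJ)/def2-SVP in the gas phase goes with the shorter C9-C5 distance at the transition state.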